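The forecaster could see the two drawn molecules, the product, and which bonds change between them. It could see no energy, no distance and no optimised geometry. To name the players: partner A is `[O:2]=[CH:9]O`, which bears O2 and C9, and partner B is `C=[CH:6][N:7](C)C`, which bears C6 and N7. The product is `C=[CH:6][O:2][CH:9](O)[N:7](C)C`. Reading the drawings, the dimethylamino group leaves the vinyl carbon and ends up on the formyl carbon, and the carbonyl oxygen takes its place on the vinyl carbon. In labels: N7-C9 forms, C6-O2 forms, N7-C6 breaks, and C9-O2 drops to a single bond. The four atoms C6, N7, C9 and O2 make up a ring of four atoms at the transition state. The hydroxyl group and the terminal methylene end keep their bonds as drawn.

From this the forecaster reasoned that a shift of an amino group across so tight a ring would be geometrically awkward. It reasoned that the nitrogen would have to bridge two carbons while the formyl carbon pyramidalises. The forecaster thought that some help would come from a push and pull between the partners, with the nitrogen expected to attack the formyl carbon readily and the oxygen expected to turn nucleophilic toward the vinyl carbon. The forecaster judged that the enamine would also give up its conjugation, so the barrier should stay high. On the geometry, the forecaster expected the attack of the amine on the carbonyl group to lead the process, so the new bond to nitrogen should already be substantially made at the top. The old bond to nitrogen was expected to be stretched but still intact. The forecaster concluded that the transition state should sit about midway along the path.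

Now the optimised saddle point, starting with the new bond to nitrogen. The calculation finds an N7-C9 distance of 1.53 Å at the transition state, against an N7-C9 distance of 1.42 Å at the product end of the path. The blind forecast of 1.75 Å for N7-C9 at the transition state was 0.22 Å too long. The bond that has to go comes next: the path starts with an N7-C6 distance of 1.37 Å at the reactant end of the path, and the saddle point has an N7-C6 distance of 1.71 Å at the transition state. On that stretch, the forecast of 1.95 Å for N7-C6 was 0.24 Å too long. The carbon-oxygen contact that closes the ring shows a C6-O2 distance of 1.73 Å.

Distances say only so much about how far a bond has come, and bond orders help here; the charges are IAO charges and the bond orders are of Wiberg's kind, in the IAO basis, at B3LYP-D3(BJ)/def2-SVP. In these terms N7-C9 has made 79% of its change in bond order at the transition state, while C6-O2 has made 51% of its change in bond order and N7-C6 has made 47% of its change in bond order. As for the sequence, along the path N7-C6 lags behind N7-C9, and along the path C6-O2 lags behind N7-C9. Along the path the bonds change in one stage. On average the three forming and breaking bonds stand at 59% of their change in bond order at the transition state. Concerning the place of the top on the path, the blind forecast that the transition state would be central holds: the saddle point is central.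

Some charge moves between the molecules on the way up: partner B has given up 0.24 e of charge at the transition state. On the atoms, the computed values are N7 with a charge of -0.15 e at the reactant end of the path and N7 with a charge of -0.05 e at the transition state.

What remains is the cost of the step. For what comes now, energies are given in electronic energy at ωB97M-V/def2-TZVP//B3LYP-D3(BJ)/def2-SVP in the gas phase, unless something else is named, and a barrier is counted from the complex of the two partners. Between the two ends the computed path has a reaction energy in electronic energy between the minima at the two ends of the path at ωB97M-V/def2-TZVP//B3LYP-D3(BJ)/def2-SVP in the gas phase that comes to 15.3 kcal/mol. For the climb itself, the barrier in electronic energy above the complex of the two partners in the gas phase, always with the saddle point and the minima on both sides as optimised at B3LYP-D3(BJ)/def2-SVP, comes to 67.0 kcal/mol at B3LYP-D3(BJ)/def2-SVP, 60.3 kcal/mol at M06-2X/def2-TZVP and 60.7 kcal/mol at ωB97M-V/def2-TZVP. The blind forecast of 42.0 kcal/mol for the barrier in electronic energy above the complex of the two partners at ωB97M-V/def2-TZVP//B3LYP-D3(BJ)/def2-SVP in the gas phase was 18.7 kcal/mol too low.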